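I start at the reactant end, with every bond still as drawn. One partner is `C=CC[N:6]=[N+:4]=[N-:2]`. It is an azide on an allyl group. N6 carries the allyl methylene, N4 is the middle nitrogen with the formal positive charge, N2 is the terminal nitrogen with the formal negative charge. The other partner is `C[C:9]([N+](=O)[O-])=[CH2:8]`. Its double bond joins C9 and C8. C9 bears the methyl group and the nitro group. C8 is a plain methylene end.

Now the product, `C=CC[N:6]1[N:4]=[N:2][CH2:8][C@@:9]1(C)[N+](=O)[O-]`. I trace the ring: N6, N4, N2, C8, C9, and back to N6. Five atoms as drawn. I list what that demands. N6-C9 forms. N2-C8 forms. C9-C8 drops to a single bond, and so does N6-N4. The allyl double bond and the nitro group stand unchanged on both sides, and I leave them alone.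

I fix my questions and move on. Where on the path does the top lie? How high is it? What do the two new bonds look like at each end of the path? Does the path have an intermediate stop?

I need conventions for bonds and for energies. For the bonds, charges are IAO charges and bond orders are Wiberg bond orders in the IAO basis. For the energies, barriers are counted from the complex of the two partners; unless something else is named they are given in electronic energy, in the gas phase, at B3LYP-D3(BJ)/def2-SVP.

I look at the two gaps between the partners, nitrogen to carbon on each side. In the calculation, at 3% of the stretch of the path in which the bonds change the electronic energy at B3LYP-D3(BJ)/def2-SVP in the gas phase is 8.9 kcal/mol above the complex of the two partners, with N6-C9 at 2.53 Å (bond order 0.05), N2-C8 at 2.52 Å (0.08).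

Next I want the top of the path. For its place, the transition state comes at 44% of the stretch of the path in which the bonds change. I look at the same two contacts there: at 44% of the stretch of the path in which the bonds change the electronic energy at B3LYP-D3(BJ)/def2-SVP in the gas phase is 19.1 kcal/mol above the complex of the two partners, with N6-C9 at 2.15 Å (bond order 0.31), N2-C8 at 2.03 Å (0.43). On how to class that position, judged by how far the bond changes have come, the transition state is early.

The height comes with it. The climb on this path is a barrier of 19.1 kcal/mol in electronic energy above the complex of the two partners at B3LYP-D3(BJ)/def2-SVP in the gas phase. On the same geometries, a second treatment of the energy yields a barrier of 23.4 kcal/mol in electronic energy above the complex of the two partners at ωB97M-V/def2-TZVP//B3LYP-D3(BJ)/def2-SVP in the gas phase.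

Now each new bond on its own. For the bond at the substituted carbon, N6-C9 reaches half of its change at 61% of the stretch of the path in which the bonds change. For the bond at the methylene end, N2-C8 reaches half of its change at 49% of that stretch.

Is there a stop on the way? The computed answer: the path runs in one stage.

What remains is the product end. I look at the two contacts one more time, now as ring bonds, and at where the energy stands: at 98% of the stretch of the path in which the bonds change the electronic energy at B3LYP-D3(BJ)/def2-SVP in the gas phase is 13.4 kcal/mol below the complex of the two partners, with N6-C9 at 1.55 Å (bond order 0.91), N2-C8 at 1.49 Å (0.98).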